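Which bonds have to be made and broken? In `COc1cccc(C[CH2:9][C:2](=O)[CH:7]=[N+:1]=[N-:5])c1>>COc1cccc(C[CH2:9][CH:7]=[C:2]=O)c1.[N:1]#[N:5]`, C9-C7 forms, C9-C2 breaks and C7-N1 breaks. One bond forms and two break, and C2-C7 and N1-N5 stay in place as bonds of changed order.

What does each of these atoms carry in the reactant? C2 is the carbonyl carbon, bonded to its oxygen, to C9 and to C7. C7 bears one hydrogen and is the diazo carbon, joined to N1, and N1 is joined to the terminal N5. As drawn, N1 has a formal positive charge and N5 a formal negative charge. C9 is a methylene carbon, and its other neighbour is a second methylene group, which leads on to a benzene ring. That ring also bears a methoxy group, with one ring carbon between the chain and the methoxy group.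

Which group changes its carbon? The chain through C9 starts out on C2 and ends up on C7, so it moves by one atom, from the carbonyl carbon to its neighbour. The second methylene group, the ring and the methoxy group stay as they are, and C7 keeps its hydrogen.

What stands at the end of the path? The organic product is the ketene `COc1cccc(C[CH2:9][CH:7]=[C:2]=O)c1`. In it C7 is bonded to C9, to its hydrogen and to C2, and C2 is bonded to C7 and the oxygen by a double bond to each. C2-C7 rises to a double bond. N1 and N5 leave as `[N:1]#[N:5]`, and N1-N5 rises to a triple bond. One reactant molecule gives two product molecules, and neither product has a formal charge.

How high is the saddle point between these structures?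

No structure was relaxed in a solvent: each number there rests on single points at the gas-phase geometries and is set against the gas phase; energies are electronic, at B3LYP-D3(BJ)/def2-SVP, the barrier counted from the minimum at the reactant end of the path; 0.5 kcal/mol or less counts as about the same. The calculation finds a barrier of 43.2 kcal/mol in the gas phase for this step.

Acetonitrile lowers the barrier by 0.2 kcal/mol in the conductor-like model and raises it by 0.6 kcal/mol in SMD: the first counts as about the same as in the gas phase. Toluene lowers the barrier by 0.2 kcal/mol in the conductor-like model and raises it by 1.0 kcal/mol in SMD: the first counts as about the same as in the gas phase. Acetonitrile and toluene leave the barrier about where the other does, 0.0 kcal/mol apart, both in the conductor-like model.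

By charge is meant the IAO charge. The labelled atoms are the methylene carbon C9, the carbonyl carbon C2, the diazo carbon C7 and the diazo nitrogens N1 and N5; at them C9-C7 forms, C9-C2 breaks, C7-N1 breaks, C2-C7 rises to a double bond and N1-N5 rises to a triple bond. The labelled atoms bear 0.35 e less charge, whatever its sign, at the transition state than at the reactant end of the path. Take 100 steps computed alike whose labelled atoms bear over 0.10 e less charge, signs aside, at the transition state: acetonitrile in the conductor-like model lowers the barrier in 31 of them, leaves it about the same in 35 and raises it in 34; this step is among the 35 with about the same barrier; in SMD acetonitrile raises this step's barrier. B3LYP-D3(BJ)/def2-SVP puts this step's gas-phase barrier too high: on the same geometries ωB97M-V/def2-TZVP gives 32.7 kcal/mol.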